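Exam question: which bonds have to be made and broken in `C[CH:8](C)[O:5]/[CH:4]=[N:6]\[NH:2]N>>C[CH:8](C)[N@@H+:2](N)/[N:6]=[CH:4]\[O-:5]`, and what does each reacting atom bear on either side of the step?

A class here gathers steps in which the same bonds change; in this step a carbon-nitrogen bond forms and a carbon-oxygen bond breaks; its fellow members are steps that start from one molecule, from two public data sets, recomputed here. Membership goes by the changing bonds and by which of them share an atom, not by what else the molecule bears; the largest member has 10 non-hydrogen atoms.

The bond C8-N2 has to be made and the bond C8-O5 has to be broken. C8 is the central carbon of an isopropyl group: it bears two methyl groups and one hydrogen, and in the reactant its fourth bond goes to O5. O5 links C8 to C4, and C4 bears one hydrogen and a double bond to N6. N6 is singly bonded to N2, which bears one hydrogen and a terminal amino group. In this open chain three atoms, O5, C4 and N6, lie between C8 and N2, and the reactant carries no formal charge.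

In the product the new C8-N2 bond places the isopropyl group on N2, and the C8-O5 bond is lost. N2 now bears C8, N6, the terminal amino group and one hydrogen, and it carries a formal positive charge; with these four different substituents it is drawn as a stereocentre. O5 is bonded to C4 alone and carries a formal negative charge.

In this class one molecule passes through the saddle point; its barriers here are measured from the minimum at the reactant end of the path, at B3LYP-D3(BJ)/def2-SVP, gas phase, on that level's own geometries and harmonic frequencies. At absolute zero the vibrations still hold energy, the zero-point energy; its change up to the saddle point corrects the electronic barrier. This step's barrier: 40.4 kcal/mol in electronic energy, 38.4 kcal/mol with zero-point energy; the correction is -2.0 kcal/mol. 111 steps of the class are counted: their median correction is -1.9 kcal/mol, and four of five run from -2.2 kcal/mol to -1.4 kcal/mol; this step's correction lies inside that range. With 1.9 kcal/mol taken off, the electronic barrier met the barrier with zero-point energy within 0.5 kcal/mol in at least four of five counted steps; the same serves for a further step of the class. Here: 38.5 kcal/mol with the median correction, 38.4 kcal/mol by the calculation: 0.1 kcal/mol apart, inside the margin.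

How often such an estimate holds was counted on some computed cases of the class; for further cases it may hold less often.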